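`COC(=O)[C:2]#[N+:4][N-:5]C.C1[CH:3]=[CH:1]1`

As drawn, a methyl ester group sits on C2 and a methyl group on N5 of `COC(=O)[C:2]#[N+:4][N-:5]C`, with N4 between C2 and N5 and carrying no substituent. In the partner `C1[CH:3]=[CH:1]1`, the two ends of the double bond, C1 and C3, each carry one hydrogen and are joined through a methylene carbon in a ring of three atoms. The whole step reads `COC(=O)[C:2]#[N+:4][N-:5]C.C1[CH:3]=[CH:1]1>>COC(=O)[C:2]1=[N:4][N:5](C)[C@@H:1]2C[C@H:3]12`. The step drawn here, read from left to right, is a 1,3-dipolar cycloaddition of a nitrile imine to an alkene. Two bonds form, C2-C3 and N5-C1, and they join the two molecules into the one product `COC(=O)[C:2]1=[N:4][N:5](C)[C@@H:1]2C[C@H:3]12`. C3-C1 drops to a single bond. C2-N4 is drawn triple on the left and double on the right. No pair of atoms bonded on the left is parted on the right. The formal charges of the left side, plus on N4 and minus on N5, are absent from the product. The new ring has five atoms, C2, N4, N5, C1 and C3, and it shares the bond between C1 and C3 with the ring of three atoms. C1 is now bonded to N5, C3 and the methylene carbon, and C3 to C2, C1 and that same methylene carbon; each of the two is drawn as a stereocentre. The two levels differ in how the energy is computed, not in the structures: the geometries are those of B3LYP-D3(BJ)/def2-SVP; all energies are electronic energies in the gas phase; by reaction energy is meant the difference between the separate, relaxed molecules of the two sides. This step's reaction energy is -88.6 kcal/mol at B3LYP/def2-SVP and -95.0 kcal/mol at B3LYP-D3(BJ)/def2-SVP: the reaction energy shifts by -6.4 kcal/mol. For this class (323 counted steps), the same change of level shifts the reaction energy by -7.1 kcal/mol in the median, by -9.2 kcal/mol to -5.6 kcal/mol in eight of ten; among those counted, this step lies inside that span. With a further step of this class in hand, the reaction energy at B3LYP-D3(BJ)/def2-SVP is estimated as the one at B3LYP/def2-SVP less 7.1 kcal/mol; 2.1 kcal/mol is the margin (how far that span reaches from its median); what the margin covers is the shift's spread among the counted steps, not the error of either level. Worked on this step, -88.6 kcal/mol less 7.1 kcal/mol makes -95.7 kcal/mol; the value computed at B3LYP-D3(BJ)/def2-SVP is -95.0 kcal/mol; the two values lie 0.7 kcal/mol apart, inside the margin.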